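`C[C:10]([CH3:5])=[CH:3][C-:6](C)[N+:2]#[C:8]C(F)(F)F`

What does the group on C8 do to the transfer of H5 from C5 to C8, with trifluoromethyl in one reaction and isopropyl in the other?

In the trifluoromethyl reactant `C[C:10]([CH3:5])=[CH:3][C-:6](C)[N+:2]#[C:8]C(F)(F)F`, C8 carries the trifluoromethyl group and is triply bonded to N2, which bears the positive formal charge. C6 bears the negative formal charge and is joined to C3, and C3 is double-bonded to C10, which carries C5 and a further methyl group. The isopropyl reactant `CC(C)[C:8]#[N+:2][C-:6](C)[CH:3]=[C:10](C)[CH3:5]` carries the isopropyl group on C8 and is otherwise identical. The reaction as drawn is `C[C:10]([CH3:5])=[CH:3][C-:6](C)[N+:2]#[C:8]C(F)(F)F>>C[C:10](=[CH2:5])/[CH:3]=[C:6](C)\[N:2]=[CH:8]\C(F)(F)F`: H5-C5 breaks, H5-C8 forms, C5-C10 rises to a double bond, C3-C6 rises to a double bond, N2-C8 drops to a double bond and C10-C3 drops to a single bond. The varied group stands directly on C8, an atom that gains a bond.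

Three questions are open. What does the exchange do to the barrier? What do the two transition states look like at H5-C8, the bond on the carbon that bears the group, and then at H5-C5? Where does each reaction end?

Unless something else is named, an energy here is an electronic energy at ωB97M-V/def2-TZVP on geometries from B3LYP-D3(BJ)/def2-SVP in the gas phase and a barrier is counted from the reactant at its lowest located minimum. For the barrier, from the isopropyl member to the trifluoromethyl member the barrier in electronic energy above the reactant at its lowest located minimum at ωB97M-V/def2-TZVP//B3LYP-D3(BJ)/def2-SVP in the gas phase goes up by 2.7 kcal/mol, from 14.0 kcal/mol to 16.7 kcal/mol.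

The first bond to inspect at the saddle point is H5-C8, with H5-C5 beside it. H5-C8 at the transition state of the trifluoromethyl member, 1.41 Å, is longer than H5-C5, 1.31 Å. In the other member, H5-C8 at the transition state of the isopropyl member, 1.42 Å, is longer than H5-C5, 1.31 Å.

How far has each bond come? The bond orders are of Wiberg's kind, in the IAO basis, at B3LYP-D3(BJ)/def2-SVP. In the calculation, at the transition state of the trifluoromethyl member, H5-C5 and H5-C8 are about equally far along. Likewise, at the transition state of the isopropyl member, H5-C5 and H5-C8 are about equally far along. Set side by side, the two members are about the same in the H5-C8 distance, the H5-C5 distance, the share of its change in bond order that H5-C8 has made and the share of its change in bond order that H5-C5 has made, all at the transition state. Along the path, the transition state is central in both members.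

The step ends at a neutral chain, in the trifluoromethyl case `[CH2:5]=[C:10](C)/[CH:3]=[C:6](C)\[N:2]=[CH:8]\C(F)(F)F`, with the former H5 on C8. For the two ends, the reaction energy in electronic energy between the reactant and the product, each at its lowest located minimum at ωB97M-V/def2-TZVP//B3LYP-D3(BJ)/def2-SVP in the gas phase for the trifluoromethyl member, -24.4 kcal/mol, is higher than that for the isopropyl member, -26.0 kcal/mol.

One further comparison of the two barriers closes the answer: the barrier in electronic energy above the reactant at its lowest located minimum at B3LYP-D3(BJ)/def2-SVP in the gas phase for the trifluoromethyl member, 12.5 kcal/mol, is higher than that for the isopropyl member, 10.8 kcal/mol.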